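`O=[c:4]1[o:1][n:6][c:8]([CH2:7]c2cc(F)cc(F)c2)[o:2]1`

What is drawn at the reacting atoms? C8 carries a methylene group, C7, and C7 carries a benzene ring with a fluorine atom at each of the two positions meta to it. C4 carries a carbonyl oxygen that bears no label. N6 carries no substituent at all. The step as drawn is `O=[c:4]1[o:1][n:6][c:8]([CH2:7]c2cc(F)cc(F)c2)[o:2]1>>O=[C:4]=[O:1].Fc1cc(F)cc([CH2:7][N:6]=[C:8]=[O:2])c1`.

The step drawn here, read from left to right, is a loss of carbon dioxide from a dioxazolone to an isocyanate (the Lossen type).

What stands on the left? One molecule, built around a five-membered ring. That ring holds two carbon atoms, two oxygen atoms and one nitrogen atom. Within it, O1 stands between C4 and N6, and O2 stands between C4 and C8.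

What stands on the right? Two separate molecules. One is carbon dioxide, made of C4, O1 and the unlabelled carbonyl oxygen. The other is the isocyanate, whose chain runs from C7 through N6 and C8 to O2.

Which bond is new on the right? One bond forms: C7-N6. The methylene carbon is joined to the nitrogen there, and on the left it is joined to C8.

Which bonds are gone? Three bonds break: C7-C8, N6-O1 and C4-O2. The first of these takes the methylene group off the ring carbon, and the other two open the ring.

Which bonds stay between the same atoms and change as drawn? C8-O2 rises to a double bond, and O1-C4 rises to a double bond.

For both reaction energies the reactant side's energy is taken off the product side's: a difference between the separate, relaxed molecules of the two sides; a single level serves throughout, B3LYP-D3(BJ)/def2-SVP in the gas phase, for geometries and harmonic frequencies too; throughout this class one molecule becomes two. The correction of this step is -2.8 kcal/mol: its reaction energy is -39.1 kcal/mol in electronic energy and -41.9 kcal/mol with zero-point energy. Splitting one molecule into two turns some vibrations into free motion; each vibration holds zero-point energy even at absolute zero, and the product side carries less of that energy. Across all classes, over 8,144 computed steps in which one molecule becomes two (none larger than 24 non-hydrogen atoms), the median of the corrections is -3.8 kcal/mol and four in five fall between -5.0 kcal/mol and -2.4 kcal/mol; for any such step of a class not counted here: take 3.8 kcal/mol off its electronic reaction energy; margin 1.4 kcal/mol. Within the class, over 256 counted steps, the correction has its median at -2.6 kcal/mol; -2.8 kcal/mol to -2.5 kcal/mol holds four of five; the step told here stands at the lower end of that range. For a further step of the class: take 2.6 kcal/mol off its electronic reaction energy to obtain the one with zero-point energy; margin 0.2 kcal/mol, that range's farthest reach from its median; what the margin covers is the correction's spread, not the error of a reaction energy. Worked on this step, the rule by the count of molecules gives -42.9 kcal/mol; computed: -41.9 kcal/mol; 1.0 kcal/mol apart, inside the count's margin of 1.4 kcal/mol. By the class's median, -39.1 kcal/mol less 2.6 kcal/mol, the estimate for this step is -41.7 kcal/mol: a gap of 0.2 kcal/mol to the computed -41.9 kcal/mol, inside the class's margin of 0.2 kcal/mol; on this step the class's rule is the closer of the two.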